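`C[c:1]1[n:5][n:2][n:8](-c2ccccc2)[n:4]1`

The bonds to find are C1-N5, N8-N2, C1-N4 and N2-N5, and you find them in the reaction as drawn: `C[c:1]1[n:5][n:2][n:8](-c2ccccc2)[n:4]1>>C[C:1]#[N+:4][N-:8]c1ccccc1.[N:5]#[N:2]`. As drawn, from left to right, this step is a loss of dinitrogen from a 2,5-disubstituted tetrazole to a nitrile imine.

What are you looking at on the left? One molecule, `C[c:1]1[n:5][n:2][n:8](-c2ccccc2)[n:4]1`, with a five-membered ring of one carbon and four nitrogens. What sits on that ring? C1 carries a methyl group and N8 carries a phenyl group, while N2, N4 and N5 carry no substituent. How are the ring atoms linked? Go round from C1 and you meet N5, N2, N8 and N4, and then you are back at C1. So N4 stands between C1 and N8, and N2 and N5 are neighbours.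

Which bonds break? C1-N5 breaks and N8-N2 breaks. Of the five ring bonds, two are lost and three remain. What does that leave you with? Two fragments: the pair N2 and N5, and the open chain of C1, N4 and N8. Does a bond form between atoms that were apart in the ring? No: the two remaining changes lie in bonds that the ring already has.

So what is new on the right? The pair is now `[N:5]#[N:2]`, with N2 and N5 joined by a triple bond. The chain is now `C[C:1]#[N+:4][N-:8]c1ccccc1`: C1, with its methyl group, has a triple bond to N4, N4 bears a formal positive charge, and N8, with its phenyl group, bears a formal negative charge.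

Gas phase, electronic energies, barriers from the minimum at the reactant end of the path; the geometries come from B3LYP-D3(BJ)/def2-SVP. -3.3 kcal/mol: by so much this step's barrier moves from B3LYP-D3(BJ)/def2-SVP, 39.3 kcal/mol, to B3LYP-D3(BJ)/def2-TZVP, 36.0 kcal/mol. Its class, 40 steps computed alike, has a median of -3.4 kcal/mol for that change, with eight of ten from -3.6 kcal/mol to -3.3 kcal/mol: this step lies at the upper edge of that span. Add the class's median to a barrier at B3LYP-D3(BJ)/def2-SVP: in eight of ten or more of these steps the sum lay within 0.2 kcal/mol of the barrier at B3LYP-D3(BJ)/def2-TZVP; on a next step of the class allow for as much. On this step itself 39.3 kcal/mol with the median added gives 35.9 kcal/mol, 0.1 kcal/mol from the 36.0 kcal/mol at B3LYP-D3(BJ)/def2-TZVP: within that allowance.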